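`C[S@@+:1]([CH2-:4])[CH2:2][CH:6](c1ccoc1)c1ccoc1`

Start with what sits at the reacting atoms. S1 carries a positive formal charge and three carbons: a methyl group, the methylene carbon C4 with a negative formal charge, and the methylene carbon C2. Next to C2 stands C6, which bears H6 and two furan rings. You can read the whole step from this drawing: `C[S@@+:1]([CH2-:4])[CH2:2][CH:6](c1ccoc1)c1ccoc1>>C[S:1][CH3:4].c1cc([C:6](c2ccoc2)=[CH2:2])co1`. The step drawn here, read from left to right, is an alpha',beta elimination of a free sulfonium ylide over five centres, the ylide carbon taking the beta hydrogen, giving an alkene and a sulfide.

Which atom is the ylide carbon here? It is C4, which carries two hydrogens as drawn. And the beta hydrogen? Count outward from S1: C2 is the alpha carbon on that side, C6 is the beta carbon, and H6 is the one hydrogen on C6. Each furan ring has five ring atoms, one of them oxygen, and is bonded to C6 through a ring carbon that does not touch the oxygen.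

Which bonds change? H6-C6 breaks and H6-C4 forms. C2-S1 breaks, and C6-C2 rises to a double bond. What do you get? Two neutral molecules. In `C[S:1][CH3:4]`, C4 bears three hydrogens and S1 bears two methyl groups. In `[CH2:2]=[C:6](c1ccoc1)c1ccoc1`, the new carbon-carbon double bond joins a terminal methylene, C2, to C6, which bears the two furan rings and no hydrogen.

One level throughout, B3LYP-D3(BJ)/def2-SVP, gas phase, geometries and harmonic frequencies included; in this class one molecule passes through the saddle point; each barrier is taken from the reactant at its lowest located minimum. The zero-point energy is the vibrational energy left at absolute zero; the saddle point's share less the starting point's is added to the electronic barrier. This step's correction, -2.1 kcal/mol, is the barrier with zero-point energy, 5.2 kcal/mol, less the electronic barrier, 7.3 kcal/mol. Four in five corrections among 62 counted steps of this class fall between -2.4 kcal/mol and -1.9 kcal/mol; the median is -2.2 kcal/mol; the step told here lies inside that range. With only the electronic barrier of a further step in hand: take off 2.2 kcal/mol, keep 0.3 kcal/mol as margin; at least four of five counted steps lay inside. 7.3 kcal/mol less 2.2 kcal/mol leaves 5.1 kcal/mol; computed: 5.2 kcal/mol; the gap, 0.1 kcal/mol, lies inside the margin.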